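In `C[C@:4]12[CH:3]=[CH:5][C@H:7]([O:8][C:11]1=O)[CH:10]=[C:9]2c1cccs1>>C[c:4]1[cH:3][cH:5][cH:7][cH:10][c:9]1-c1cccs1.O=[C:11]=[O:8]` a methyl group sits on C4, and the neighbouring C9 carries a thiophene ring, joined through the ring carbon next to sulfur. C7 carries one hydrogen and O8. As drawn, from left to right, this step is a retro-Diels-Alder loss of carbon dioxide from the bicyclic adduct of a 2-pyrone and an alkyne. The reactant `C[C@@:4]12[CH:3]=[CH:5][C@@H:7]([CH:10]=[C:9]1c1cccs1)[O:8][C:11]2=O` is a bicycle with C4 and C7 as its bridgeheads. Three two-atom bridges join them: C3 and C5, C9 and C10, and the lactone bridge of C11 and O8. In that lactone bridge C11 is the carbonyl carbon, bonded to C4, and O8 is the ring oxygen, bonded to C7. The two carbon bridges and the bridgeheads make up a six-membered carbon ring. Two bonds break, C4-C11 and C7-O8, and these are the two bonds that hold the lactone bridge to the carbon ring. C11 and O8 leave as `O=[C:11]=[O:8]`, carbon dioxide, in which O8-C11 rises to a double bond. The carbon ring comes away as `C[c:4]1[cH:3][cH:5][cH:7][cH:10][c:9]1-c1cccs1`, a benzene ring with the methyl group on C4 and the thiophene ring on C9, and C7 now bears its hydrogen and no oxygen. The ring bonds of that product are drawn alike, where the reactant has C3-C5 and C9-C10 double and C4-C3, C4-C9, C5-C7 and C7-C10 single. Electronic energies in the gas phase, barriers from the reactant at its lowest located minimum; both levels on geometries from B3LYP-D3(BJ)/def2-SVP. -0.3 kcal/mol: by so much this step's barrier moves from M06-2X/def2-TZVP, 19.2 kcal/mol, to ωB97M-V/def2-TZVP, 18.9 kcal/mol. Of its class 357 steps are computed alike: for them that move has a median of -0.4 kcal/mol, and eight of ten lie between -0.7 kcal/mol and -0.1 kcal/mol: this step lies inside that span. What to allow for on a next step of this class computed alike: 0.3 kcal/mol around the barrier at M06-2X/def2-TZVP with the class's median added, as in eight of ten or more of these steps. Left as it stands, this step's 19.2 kcal/mol at M06-2X/def2-TZVP lies 0.3 kcal/mol from its barrier at ωB97M-V/def2-TZVP; adding the median gives 18.8 kcal/mol and leaves 0.1 kcal/mol: within the allowance. The 357 steps counted include this step.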